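Frontier orbitals are where I start with `C[C:2](C)=[N+:3]=[N-:7].FC(F)(F)[C:1]#[N:8]>>C[C:2]1(C)[N:3]=[N:7][N:8]=[C:1]1C(F)(F)F`. Partner A is `C[C:2](C)=[N+:3]=[N-:7]`, which bears C2, N3 and N7, and partner B is `[N:8]#[C:1]C(F)(F)F`, which bears C1 and N8. The calculation places the HOMO of partner A at -5.4 eV at B3LYP-D3(BJ)/def2-SVP and the LUMO of partner A at -1.0 eV at B3LYP-D3(BJ)/def2-SVP. On partner B it has the HOMO of partner B at -10.7 eV at B3LYP-D3(BJ)/def2-SVP and the LUMO of partner B at -0.9 eV at B3LYP-D3(BJ)/def2-SVP. A filled orbital of one molecule can pair with the empty orbital of the other in two ways, and the gap from the HOMO of partner A to the LUMO of partner B at B3LYP-D3(BJ)/def2-SVP, 4.5 eV, is smaller than the gap from the HOMO of partner B to the LUMO of partner A at B3LYP-D3(BJ)/def2-SVP, 9.7 eV.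

As drawn, from left to right, this step is a 1,3-dipolar cycloaddition of a diazo compound to a nitrile.

Now the drawing. C2 carries two methyl groups and is joined to N3, which is joined to N7 at the end of the chain. C1 carries the trifluoromethyl group and is triple-bonded to N8. Two bonds form, C2-C1 and N7-N8, and these close a five-membered ring of C2, N3, N7, N8 and C1. C2-N3 drops to a single bond. C1-N8 is drawn triple on the left and double on the right. What I want to know: how long are the new contacts at the transition state, how far has each bond moved, which partner hands over electrons, and how high is the climb?

The optimised structure has C2-C1 at 2.09 Å and N7-N8 at 2.36 Å at the transition state. At the other end of the path come a C2-C1 distance of 1.51 Å at the product end of the path and an N7-N8 distance of 1.47 Å. The bond orders are of Wiberg's kind, in the IAO basis and the charges are IAO charges, at B3LYP-D3(BJ)/def2-SVP. How far have the two new bonds come? C2-C1 stands at 39% of its change in bond order at the transition state, and N7-N8 stands at 23% of its change in bond order. On average the two forming bonds stand at 31% of their change in bond order. And the bonds already present in the starting molecules? At that same point the calculation has C2-N3 with a bond order of 1.18, C1-N8 with a bond order of 2.51 and N3-N7 with a bond order of 2.40. Where on the road from reactants to product does this structure lie? This is an early transition state, and the path has a single stage.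

Which partner hands over electrons on the way there? Partner A has given up 0.28 e of charge at the transition state, and partner B has taken up 0.28 e of charge at the transition state.

Now the energy. Barriers are counted from the separated molecules; unless something else is named they are given in electronic energy, in the gas phase, at PBE0-D3(BJ)/def2-TZVP//B3LYP-D3(BJ)/def2-SVP. How high is the climb? The computed answer is a barrier in electronic energy above the separated molecules at PBE0-D3(BJ)/def2-TZVP//B3LYP-D3(BJ)/def2-SVP in the gas phase that comes to 6.0 kcal/mol. What does it cost to bend each partner into shape, and what comes back from their contact? The 16.3 kcal/mol of electronic energy to distort partner A, the 13.6 kcal/mol of electronic energy to distort partner B and the electronic interaction energy of -26.0 kcal/mol between them add up to the barrier of 3.9 kcal/mol in electronic energy above the separated molecules at B3LYP-D3(BJ)/def2-SVP in the gas phase. Where does the step end? The finish comes with a reaction energy in electronic energy between the separate, relaxed molecules of the two sides at PBE0-D3(BJ)/def2-TZVP//B3LYP-D3(BJ)/def2-SVP in the gas phase that comes to -28.3 kcal/mol.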